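What could the forecaster see? The two structures, the bonds that change, the level, the medium and the question asked. What could it not see? Any number of the calculation. Here is the step on the board: `CC1(C)C[C:6](=[S:1])C1.C[C@@:3]1(C(F)(F)F)[O:9][O:8]1>>CC1(C)C[C:6](=[S:1]=[O:9])C1.C[C:3](C(F)(F)F)=[O:8]`.

As drawn, from left to right, this step is an oxidation of a thiocarbonyl compound at sulfur to a sulfine by a dioxirane. Partner A is `CC1(C)C[C:6](=[S:1])C1`, which bears S1 and C6, and partner B is `C[C:3]1(C(F)(F)F)[O:9][O:8]1`, which bears C3, O8 and O9.

Read the drawing with me. Partner B is a three-membered ring of C3, O8 and O9, and C3 carries a methyl group and a trifluoromethyl group. Partner A is a four-membered carbon ring with two methyl groups on one ring carbon, and C6 in that ring carries S1 by a double bond. As drawn, S1-O9 forms, O9-O8 breaks and O9-C3 breaks. O8 stays on C3, and O8-C3 rises to a double bond. So the oxygen O9 changes owners, and the ring opens to a ketone.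

What can you reason from that alone? The forecaster reasoned that the sulfur of partner A would attack O9. It expected O9-O8 and O9-C3 to give way in the same motion. The forecaster argued that a thione sulfur should be a soft donor, so the push into the oxygen-oxygen antibond should begin at long separation. The forecaster thought the trifluoromethyl group on C3 would make O9 more electrophilic. It reasoned that turning a peroxide ring into a ketone and a new sulfur-oxygen bond should release a great deal of energy. The forecaster concluded that the transition state should be early. O9 should then have only begun to leave its ring. It expected the sulfur-oxygen distance to stay beyond a bonding value, and it expected the oxygen-oxygen bond to be stretched and unbroken. The forecaster inferred from this a figure for the barrier and for both distances.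

Now open the calculation. At the saddle point you find a single imaginary frequency of 125i cm-1. What moves in that mode? S1-O9 makes up 68% of the stretching of the three forming and breaking bonds in the imaginary mode, and O9-O8 makes up 31% of the stretching of the three forming and breaking bonds in the imaginary mode. O9-C3 makes up 1% of the stretching of the three forming and breaking bonds in the imaginary mode.

Take the incoming oxygen now. The finished sulfine has S1-O9 measuring 1.52 Å at the product end of the path. How far apart are S1 and O9 at the top of the path? The optimised structure has S1-O9 measuring 2.33 Å at the transition state. The forecast of 2.15 Å for S1-O9 proved 0.18 Å too short.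

Turn to the ring. Its peroxide link starts from O9-O8 measuring 1.51 Å at the reactant end of the path and arrives at O9-O8 measuring 1.78 Å at the transition state. The forecast of 1.82 Å for O9-O8 proved 0.04 Å too long, which counts as a hit. The remaining ring bond starts from O9-C3 measuring 1.38 Å at the reactant end of the path and reaches O9-C3 measuring 1.39 Å at the transition state.

Lengths give you one view, and bond orders give you another. The bond orders are of Wiberg's kind, in the IAO basis and the charges are IAO charges, at B3LYP-D3(BJ)/def2-SVP. The saddle point carries an S1-O9 bond order of 0.32 at the transition state, an O9-O8 bond order of 0.61 and an O9-C3 bond order of 0.92. Beside them stand an O8-C3 bond order of 1.02 and a C6-S1 bond order of 1.81. How far has each bond come? S1-O9 has covered 26% of the way to its product bond order, and O9-O8 has covered 36% of the way to its product bond order. O9-C3 has covered 2% of the way to its product bond order. The three forming and breaking bonds have made 22% of their change in bond order on average, with a synchronicity of 0.55 at the transition state. Where on the path does that place the saddle point? The blind forecast that the transition state would be early holds: the saddle point is early.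

What about charge? Partner A has given up 0.35 e of charge at the transition state, and partner B has taken up 0.35 e of charge at the transition state. On the sulfur, you begin with S1 with a charge of -0.07 e at the reactant end of the path and arrive at S1 with a charge of 0.17 e at the transition state. For the orbitals, the gap from the HOMO of partner A to the LUMO of partner B at B3LYP-D3(BJ)/def2-SVP, 4.4 eV, is smaller than the gap from the HOMO of partner B to the LUMO of partner A at B3LYP-D3(BJ)/def2-SVP, 6.3 eV.

Now for the energies. The setting, unless another is named: electronic energy, ωB97M-V/def2-TZVP//B3LYP-D3(BJ)/def2-SVP, the gas phase, with a barrier measured from the separated molecules. What does each partner pay to reach its shape? Partner A needs 0.2 kcal/mol of electronic energy to distort partner A into its transition-state shape at B3LYP-D3(BJ)/def2-SVP in the gas phase. Partner B needs 14.9 kcal/mol of electronic energy to distort partner B into its transition-state shape at B3LYP-D3(BJ)/def2-SVP in the gas phase. Against that bill stands an electronic interaction energy of -21.2 kcal/mol between the two distorted partners at the transition state at B3LYP-D3(BJ)/def2-SVP in the gas phase.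

And the step as a whole? The two sides differ by a reaction energy of -52.7 kcal/mol between the separate, relaxed molecules of the two sides, in electronic energy at ωB97M-V/def2-TZVP//B3LYP-D3(BJ)/def2-SVP in the gas phase.

How high is the climb? One figure from the calculation is a barrier of 4.2 kcal/mol above the separated molecules, in electronic energy at ωB97X-D/def2-SVP//B3LYP-D3(BJ)/def2-SVP in the gas phase. The second figure is a barrier of 6.5 kcal/mol above the separated molecules, in electronic energy at ωB97M-V/def2-TZVP//B3LYP-D3(BJ)/def2-SVP in the gas phase. The blind forecast of 6.0 kcal/mol for the barrier in electronic energy above the separated molecules at ωB97M-V/def2-TZVP//B3LYP-D3(BJ)/def2-SVP in the gas phase proved 0.5 kcal/mol too low, which counts as a hit.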